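`c12oc(=O)c([N+]([O-])=O)[c:6](c2c(OCCCOc2ccccc2)ccc1)[O-:3].[CH3:9][Cl:2]`

Two bonds concern us on this board, O3-C9 and C9-Cl2, and here they stand in the reaction as drawn: `c12oc(=O)c([N+]([O-])=O)[c:6](c2c(OCCCOc2ccccc2)ccc1)[O-:3].[CH3:9][Cl:2]>>c1cc(OCCCOc2ccccc2)c2c(c1)oc(c([N+](=O)[O-])[c:6]2[O:3][CH3:9])=O.[Cl-:2]`. O3-C9 forms and C9-Cl2 breaks. O3 is the oxygen on C6 and carries the negative charge in the substrate; C9 is the methyl carbon of the chloromethane. In the product C9 is bonded to O3, as a methoxy group, and Cl2 is chloride. What happens here is a displacement of halide from an alkyl halide by an aryloxide.

Now our questions. How high is the saddle point of this step? Does that height stay one number when we change the kind of energy? And does it stay one number when we change the zero of the count?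

Before we write any energy on the board, we agree on this: gas-phase electronic energy is meant, counted from the separated molecules, unless noted. The coordinates and energies are those of a neural network potential named OrbMol v2. With that agreed, the step carries a barrier of 15.2 kcal/mol above the separated molecules, in electronic energy. The path was traced from one initial conformer.

That is the bare figure, and we now turn to the next kind of energy that we have. Its treatment of the vibrations counts each one between an oscillator and a free rotor, the softer the vibration the closer to the rotor. For our saddle point, the barrier counted from the separated molecules climbs by 12.6 kcal/mol as free energy (298 K, 1 atm, Grimme's treatment of low modes) replaces electronic energy. The step then carries a barrier of 27.8 kcal/mol above the separate molecules, in free energy.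

Now we keep the saddle point where it is and ask about the other side of the measuring stick. How far apart do the two zeros lie? From the partners' complex the electronic barrier is 9.8 kcal/mol higher than from the isolated molecules. We write down a barrier of 25.0 kcal/mol above the complex of both partners, in electronic energy. Beside it goes a barrier of 26.7 kcal/mol above the two partners' complex, in free energy. The potential was built to copy ωB97M-V in def2-TZVPD.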